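Question: how high is the barrier of the step `CCC[C:6](=[O:8])/[CH:2]=[CH:1]\[O:9][Si:5](C)(C)C>>CCC/[C:6]([O:8][Si:5](C)(C)C)=[CH:2]/[CH:1]=[O:9]`, and how far does that number differ from level to level?

O8-Si5 has to form and O9-Si5 has to break. In the reactant, O8 is the carbonyl oxygen on C6, which also carries the propyl chain, and O9 sits on C1 and holds the silicon with its three methyl groups. The drawn bonds of the chain between the two oxygens must change as well. C6-C2 rises to a double bond and C1-O9 rises to a double bond. O8-C6 drops to a single bond and C2-C1 drops to a single bond. As drawn, from left to right, this step is a 1,5-shift of a silyl group between the two oxygens of a silyl enol ether of a 1,3-dicarbonyl compound.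

The saddle point and the minima on both sides were optimised at B3LYP-D3(BJ)/def2-SVP, and each other level is a single point on those geometries. What does each of these levels do to the barrier, and what barrier stands at each? What reaction energy does each give? The level is B3LYP-D3(BJ)/def2-SVP in the gas phase and the energies are given in electronic energy, unless something else is named; a barrier is counted from the reactant at its lowest located minimum.

Two of the other levels share one functional and differ in basis set, and the third carries another functional. In electronic energy in the gas phase, the change from B3LYP-D3(BJ)/def2-SVP to M06-2X/6-31G(d)//B3LYP-D3(BJ)/def2-SVP moves the barrier, counted from the reactant at its lowest located minimum, by 0.3 kcal/mol, which counts as about the same. Staying with that functional, in electronic energy in the gas phase, the change from B3LYP-D3(BJ)/def2-SVP to M06-2X/def2-TZVP//B3LYP-D3(BJ)/def2-SVP raises the barrier, counted from the reactant at its lowest located minimum, by 1.4 kcal/mol. For the third level, in electronic energy in the gas phase, the change from B3LYP-D3(BJ)/def2-SVP to PBE0-D3(BJ)/def2-TZVP//B3LYP-D3(BJ)/def2-SVP moves the barrier, counted from the reactant at its lowest located minimum, by 0.6 kcal/mol, which counts as about the same.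

Now the barriers themselves, in that order, headed by the level of the geometry. The silyl transfer between O9 and O8 has a barrier in electronic energy above the reactant at its lowest located minimum at B3LYP-D3(BJ)/def2-SVP in the gas phase that comes to 10.8 kcal/mol. Next comes a barrier in electronic energy above the reactant at its lowest located minimum at M06-2X/6-31G(d)//B3LYP-D3(BJ)/def2-SVP in the gas phase that comes to 10.5 kcal/mol. The other basis set gives a barrier in electronic energy above the reactant at its lowest located minimum at M06-2X/def2-TZVP//B3LYP-D3(BJ)/def2-SVP in the gas phase that comes to 12.2 kcal/mol. The third level gives a barrier in electronic energy above the reactant at its lowest located minimum at PBE0-D3(BJ)/def2-TZVP//B3LYP-D3(BJ)/def2-SVP in the gas phase that comes to 10.2 kcal/mol.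

There remain the two ends of the step, taken in the same order of levels. The calculation finds a -0.3 kcal/mol reaction energy in electronic energy between the separate, relaxed molecules of the two sides at B3LYP-D3(BJ)/def2-SVP in the gas phase. Next comes a 0.0 kcal/mol reaction energy in electronic energy between the separate, relaxed molecules of the two sides at M06-2X/6-31G(d)//B3LYP-D3(BJ)/def2-SVP in the gas phase. The other basis set gives a 0.1 kcal/mol reaction energy in electronic energy between the separate, relaxed molecules of the two sides at M06-2X/def2-TZVP//B3LYP-D3(BJ)/def2-SVP in the gas phase. The third level gives a -0.1 kcal/mol reaction energy in electronic energy between the separate, relaxed molecules of the two sides at PBE0-D3(BJ)/def2-TZVP//B3LYP-D3(BJ)/def2-SVP in the gas phase.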